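Here is the step, and I'll read it from the far end: `[Pd+:5]<-1<-2(<-[P:2](C)(CCC[P:6]2(C)C)C)(<-[CH:3](=[CH2:1]1)C(=O)OC)[c:4]1c2cc(ccc2ccc1)CC1N[S@](ON=1)=O>>[Pd+:5]<-12(<-[c:4]3([CH2:1][C@H:3]2C(OC)=O)c2c(ccc3)ccc(CC3N[S@](ON=3)=O)c2)<-[P:6](CCC[P:2]1(C)C)(C)C`. That far end is a five-membered ring of carbon, nitrogen, sulfur, oxygen and a second nitrogen, with an oxo group on the sulfur. A methylene joins its carbon to one ring of a naphthalene, and the other ring of that naphthalene carries C4, which sits on Pd5. The step is the shift of an aryl carbon from cationic palladium to a bound alkene. The partner on the metal is methyl acrylate, with the alkene C3-C1 and the methyl ester on C3. Behind both energies and geometries stands the neural network potential OrbMol v2. The rest of the metal's surroundings comes next: in the starting complex Pd5 holds bis(dimethylphosphino)propane, and its two phosphorus atoms, P2 and P6, close a six-membered ring with Pd5.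

What do the marks around Pd5 stand for? Arrows mark atoms through which ligands lend electrons to the metal, and neighbouring carbons with arrows are held side-on as one unit. What is the total charge, and does any partner ion come with it? The whole holds a single positive charge, and no counterion was included. Which atoms take part? In the drawing C4-C1 forms while Pd5-C1 breaks, Pd5-C4 loosens, C3-C1 drops from a double to a single bond and Pd5-C3 becomes a σ bond. What stands across the metal from what? At the start C4 stands across Pd5 from P6, at the end C3 from P2, and no rearranged form was computed. How does the alkene lie before the step? At the start the alkene already lies near the plane of the other ligands, and the cost of turning it from an upright form is not counted. Does the metal keep C4 afterwards? C4 stays on Pd5 at the end in a looser hold, drawn as an arrow.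

Now for the shape at the three points. C4-C1 moves from 2.69 Å through 2.05 Å at the top of the barrier to 1.53 Å. At the top of the barrier C3-C1 is 1.42 Å; it is 1.36 Å in the starting form and 1.52 Å in the final form. Pd5-C4 moves from 2.07 Å in the starting form to 2.15 Å at the top of the barrier. In the starting form Pd5-C1 is 2.38 Å, at the top of the barrier 2.36 Å, in the final form 2.74 Å. At the top of the barrier Pd5-C3 is 2.14 Å, in the final form 2.08 Å. Pd5-P6 goes from 2.38 Å in the starting form to 2.30 Å at the top of the barrier and to 2.24 Å in the final form. The correction enters the electronic energy only, and the thermal terms are the potential's own. Last in the geometry notes come the phosphorus contacts on the other side. In the starting form Pd5-P2 is 2.28 Å, at the top of the barrier 2.31 Å, in the final form 2.37 Å. OrbMol v2 approximates ωB97M-V/def2-TZVPD; a small network taught at this level on similar steps corrected the electronic energies. Then the energies, on one footing. The scale is gas-phase electronic energy, from the starting form, save where noted. Going over the top takes an activation barrier of 7.4 kcal/mol in electronic energy. One initial conformer stands behind the barrier. The same climb comes to a barrier of 6.9 kcal/mol in free energy (298 K, one atmosphere, low modes after Grimme). The profile also carries an activation barrier of 23.8 kcal/mol in electronic energy for the way back. Counted from the start, the final form is 16.4 kcal/mol lower in electronic energy, and in free energy at 298 K the end lies at -16.1 kcal/mol against the start.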